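`Br[C:1]([CH:6]=[CH2:9])=[CH2:7].FC(F)(F)c1ccc(C[CH:2]=[O:3])cc1`

We have two bonds to make, C7-C2 and C9-O3, and the step on the board is `Br[C:1]([CH:6]=[CH2:9])=[CH2:7].FC(F)(F)c1ccc(C[CH:2]=[O:3])cc1>>FC(F)(F)c1ccc(C[C@@H:2]2[CH2:7][C:1](Br)=[CH:6][CH2:9][O:3]2)cc1`. As drawn, from left to right, this step is a hetero-Diels-Alder reaction of a diene with a heterodienophile. Let us read the structures. C1 carries the bromine and is joined to C6, C7 is a methylene end, and so is C9. C2 is the aldehyde carbon, O3 is its oxygen, and C2 carries a methylene group that leads to the ring with the trifluoromethyl group. In the product C7 is bonded to C2 and C9 to O3, so a six-membered ring closes through O3, C2, C7, C1, C6 and C9. No bond has to be broken outright: C7-C1 drops to a single bond, C6-C9 drops to a single bond, C2-O3 drops to a single bond, and C1-C6 rises to a double bond.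

The geometries come from one level: the saddle point and the minima on both sides were optimised at B3LYP-D3(BJ)/def2-SVP in gas phase, and each other level is a single point on those structures. At the saddle point the reacting atoms form a ring of six atoms, and the shape is endo. What we want to ask is plain. How high is the barrier at each level? How far apart do the levels put it? And the reaction energy, what does it come to at each of them? Energies are given in electronic energy at B3LYP-D3(BJ)/def2-SVP in the gas phase and a barrier is counted from the separated molecules, unless something else is named.

We take the shifts before the barriers. Staying with one functional, we try a second basis set, and from B3LYP-D3(BJ)/def2-SVP to B3LYP-D3(BJ)/6-31G(d)//B3LYP-D3(BJ)/def2-SVP the barrier, counted from the separated molecules, moves by 0.7 kcal/mol: the two values count as about the same; both barriers are in electronic energy in the gas phase. A third basis set comes next, and from B3LYP-D3(BJ)/def2-SVP to B3LYP-D3(BJ)/def2-TZVP//B3LYP-D3(BJ)/def2-SVP the barrier, counted from the separated molecules, rises by 4.6 kcal/mol; both barriers are in electronic energy in the gas phase. Now we step to a level that differs in both functional and basis set: from B3LYP-D3(BJ)/def2-SVP to M06-2X/6-31G(d)//B3LYP-D3(BJ)/def2-SVP the barrier, counted from the separated molecules, rises by 3.5 kcal/mol; both barriers are in electronic energy in the gas phase. The last level differs in both as well: from B3LYP-D3(BJ)/def2-SVP to ωB97X-D/def2-TZVP//B3LYP-D3(BJ)/def2-SVP the barrier, counted from the separated molecules, rises by 7.8 kcal/mol; both barriers are in electronic energy in the gas phase.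

How high, then, is each barrier? The calculation gives a barrier that comes to 17.1 kcal/mol in electronic energy above the separated molecules at B3LYP-D3(BJ)/def2-SVP in the gas phase. Next stands a barrier that comes to 16.4 kcal/mol in electronic energy above the separated molecules at B3LYP-D3(BJ)/6-31G(d)//B3LYP-D3(BJ)/def2-SVP in the gas phase. Then comes a barrier that comes to 21.7 kcal/mol in electronic energy above the separated molecules at B3LYP-D3(BJ)/def2-TZVP//B3LYP-D3(BJ)/def2-SVP in the gas phase. The fourth level gives a barrier that comes to 20.6 kcal/mol in electronic energy above the separated molecules at M06-2X/6-31G(d)//B3LYP-D3(BJ)/def2-SVP in the gas phase. The last one gives a barrier that comes to 24.9 kcal/mol in electronic energy above the separated molecules at ωB97X-D/def2-TZVP//B3LYP-D3(BJ)/def2-SVP in the gas phase.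

Now the reaction energies, in the same order of levels. The optimised structures give a reaction energy of -28.9 kcal/mol in electronic energy between the separate, relaxed molecules of the two sides at B3LYP-D3(BJ)/def2-SVP in the gas phase. Next stands a reaction energy of -29.7 kcal/mol in electronic energy between the separate, relaxed molecules of the two sides at B3LYP-D3(BJ)/6-31G(d)//B3LYP-D3(BJ)/def2-SVP in the gas phase. Then comes a reaction energy of -22.4 kcal/mol in electronic energy between the separate, relaxed molecules of the two sides at B3LYP-D3(BJ)/def2-TZVP//B3LYP-D3(BJ)/def2-SVP in the gas phase. The fourth level gives a reaction energy of -35.3 kcal/mol in electronic energy between the separate, relaxed molecules of the two sides at M06-2X/6-31G(d)//B3LYP-D3(BJ)/def2-SVP in the gas phase. The last one gives a reaction energy of -28.9 kcal/mol in electronic energy between the separate, relaxed molecules of the two sides at ωB97X-D/def2-TZVP//B3LYP-D3(BJ)/def2-SVP in the gas phase.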